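Bonds to make and break in `Fc1c(F)c(F)c(-c2ccc([C:10]3=[CH:1][C:3](=[O:7])[C:6](=[O:2])[O:4]3)cc2)c(F)c1F>>Fc1c(F)c(F)c(-c2ccc([C:10]([CH:1]=[C:3]=[O:7])=[O:4])cc2)c(F)c1F.[C-:6]#[O+:2]`: O4-C6 and C6-C3 break, and as drawn, none forms. The drawn ring is five-membered: C10, C1, C3, C6 and O4. C6 is bonded to O4 and C3 in that ring and carries O2, so losing both ring bonds frees C6 and O2 as `[C-]#[O+]`. What remains is an open chain. C1-C10 drops to a single bond, C3-C1 rises to a double bond, and O4-C10 rises to a double bond. C3 keeps O7, and C10 keeps the aryl group with its pentafluorophenyl ring, which stays as drawn.

As drawn, from left to right, this step is a loss of carbon monoxide from a furan-2,3-dione to an alpha-oxoketene.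

The saddle point and the minima on both sides were optimised at B3LYP-D3(BJ)/def2-SVP in gas phase, and every other level here is a single point on those geometries. Open questions for my notes: how high is the climb to the saddle point, and how much does the number depend on the level I read it at? The level is B3LYP-D3(BJ)/def2-SVP in the gas phase and the energies are given in electronic energy, unless something else is named; a barrier is counted from the reactant at its lowest located minimum.

Shifts go down on the page ahead of the barriers themselves. B3LYP/def2-SVP heads my list. Set against B3LYP-D3(BJ)/def2-SVP, B3LYP/def2-SVP//B3LYP-D3(BJ)/def2-SVP moves the barrier, counted from the reactant at its lowest located minimum, by 0.3 kcal/mol, which counts as about the same, both in electronic energy in the gas phase. Next is M06-2X/6-31G(d), with its own functional and its own basis set. Set against B3LYP-D3(BJ)/def2-SVP, M06-2X/6-31G(d)//B3LYP-D3(BJ)/def2-SVP raises the barrier, counted from the reactant at its lowest located minimum, by 2.6 kcal/mol, both in electronic energy in the gas phase. The remaining two share a basis set, and I take ωB97M-V/def2-TZVP ahead of ωB97X-D/def2-TZVP. Set against B3LYP-D3(BJ)/def2-SVP, ωB97M-V/def2-TZVP//B3LYP-D3(BJ)/def2-SVP moves the barrier, counted from the reactant at its lowest located minimum, by 0.4 kcal/mol, which counts as about the same, both in electronic energy in the gas phase. For the other one, set against B3LYP-D3(BJ)/def2-SVP, ωB97X-D/def2-TZVP//B3LYP-D3(BJ)/def2-SVP raises the barrier, counted from the reactant at its lowest located minimum, by 1.6 kcal/mol, both in electronic energy in the gas phase.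

Now the barriers, in the same order, opening with the geometry's own level. For breaking O4-C6 and C6-C3, the calculation has a barrier in electronic energy above the reactant at its lowest located minimum at B3LYP-D3(BJ)/def2-SVP in the gas phase that comes to 28.2 kcal/mol. The list goes on with a barrier in electronic energy above the reactant at its lowest located minimum at B3LYP/def2-SVP//B3LYP-D3(BJ)/def2-SVP in the gas phase that comes to 28.5 kcal/mol. Next in line stands a barrier in electronic energy above the reactant at its lowest located minimum at M06-2X/6-31G(d)//B3LYP-D3(BJ)/def2-SVP in the gas phase that comes to 30.8 kcal/mol. Then I write down a barrier in electronic energy above the reactant at its lowest located minimum at ωB97M-V/def2-TZVP//B3LYP-D3(BJ)/def2-SVP in the gas phase that comes to 27.8 kcal/mol. The entry that closes the list is a barrier in electronic energy above the reactant at its lowest located minimum at ωB97X-D/def2-TZVP//B3LYP-D3(BJ)/def2-SVP in the gas phase that comes to 29.8 kcal/mol.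

One more question: what separates the two ends of the step, the ring on one side and the chain plus carbon monoxide on the other? At the geometry's own level, the step has a 22.1 kcal/mol reaction energy in electronic energy between the separate, relaxed molecules of the two sides at B3LYP-D3(BJ)/def2-SVP in the gas phase. My next note is a 19.1 kcal/mol reaction energy in electronic energy between the separate, relaxed molecules of the two sides at B3LYP/def2-SVP//B3LYP-D3(BJ)/def2-SVP in the gas phase. After that comes a 19.9 kcal/mol reaction energy in electronic energy between the separate, relaxed molecules of the two sides at M06-2X/6-31G(d)//B3LYP-D3(BJ)/def2-SVP in the gas phase. The third single point gives a 13.9 kcal/mol reaction energy in electronic energy between the separate, relaxed molecules of the two sides at ωB97M-V/def2-TZVP//B3LYP-D3(BJ)/def2-SVP in the gas phase. The final entry is a 16.1 kcal/mol reaction energy in electronic energy between the separate, relaxed molecules of the two sides at ωB97X-D/def2-TZVP//B3LYP-D3(BJ)/def2-SVP in the gas phase.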